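I start at the reactant end of the path, with the two partners as drawn: `C=C[N:2]=[N+:4]=[N-:3].CCC/[CH:5]=[CH:1]/C>>C=C[N:2]1[N:4]=[N:3][C@@H:1](C)[C@@H:5]1CCC`. The step drawn here, read from left to right, is a 1,3-dipolar cycloaddition of an azide to an alkene.

I read the left side now. One partner carries a vinyl group on N2. N2 is joined to the central N4, and N4 to the terminal N3. N4 has the formal plus charge and N3 the formal minus charge. The other partner has one carbon-carbon double bond, C5-C1. C5 carries a propyl chain and one hydrogen. C1 carries a methyl group and one hydrogen.

Now the right side. It is one molecule with one ring of five atoms. Going round that ring, I meet N2, N4, N3, C1 and C5. The drawing has no formal charges there. The vinyl group still stands on N2, C1 keeps its methyl group, and C5 keeps its propyl chain. C1 and C5 are drawn as stereocentres.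

So I commit to the bookkeeping. Two bonds form: N2-C5 and N3-C1. N2-N4 drops to a single bond. C5-C1 drops to a single bond. N4-N3 is drawn double on both sides.

That settles what the structures tell me. From here I need the calculation. Unless something else is named, barriers are counted from the complex of the two partners and given in electronic energy, in the gas phase, at B3LYP-D3(BJ)/def2-SVP. Bond orders are Wiberg bond orders in the IAO basis and charges are IAO charges.

I look at the pair N2 and C5 and the pair N3 and C1. In the calculation, 25% of the way along the stretch of the path in which the bonds change, the electronic energy at B3LYP-D3(BJ)/def2-SVP in the gas phase lies 16.1 kcal/mol above the complex of the two partners; N2-C5 measures 2.35 Å (bond order 0.14), N3-C1 measures 2.36 Å (0.17).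

Where does the transition state lie? The transition state comes at 43% of the stretch of the path in which the bonds change.

How high is it? The calculation gives an 18.5 kcal/mol barrier at B3LYP-D3(BJ)/def2-SVP in the gas phase, in electronic energy, above the complex of the two partners. Beside it stands a 24.1 kcal/mol barrier at ωB97M-V/def2-TZVP//B3LYP-D3(BJ)/def2-SVP in the gas phase, in electronic energy, above the complex of the two partners.

Is this transition state early or late? Early or late is judged here by the bond orders: on average the two forming bonds have come 34% of their way at the transition state (early under 40%, late over 60%), which makes it early; the place on the way, in per cent of the stretch, is a second measure.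

I note the shape of the path as a plain fact. Along the path the bonds change in one stage.

I go on along the path and stay with the same two pairs of atoms. What do N2-C5 and N3-C1 look like further on? Here, 74% of the way along the stretch of the path in which the bonds change, the electronic energy at B3LYP-D3(BJ)/def2-SVP in the gas phase lies 7.2 kcal/mol above the complex of the two partners; N2-C5 measures 1.90 Å (bond order 0.66), N3-C1 measures 1.76 Å (0.77).

Then the path goes on beyond the point at 74% of that stretch: the energy there is still 31.4 kcal/mol above the minimum at the product end of the path. The calculation finds a -24.2 kcal/mol reaction energy at B3LYP-D3(BJ)/def2-SVP in the gas phase, in electronic energy, between the minima at the two ends of the path.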